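Start with the bonds that have to be made and broken, read off the labels of the reaction as drawn: `O=[c:9]1[o:8][n:4][c:7](-[c:3]2cccc(-c3ccc(Br)cc3)c2)[o:1]1>>O=[C:9]=[O:8].Brc1ccc(-c2ccc[c:3]([N:4]=[C:7]=[O:1])c2)cc1`. As drawn, from left to right, this step is a loss of carbon dioxide from a dioxazolone to an isocyanate (the Lossen type).

One bond forms, C3-N4, and three break: C3-C7, N4-O8 and C9-O1. The reactant carries a five-membered ring, and going round it the atoms run C9, O8, N4, C7, O1, back to C9. C9 stands between the two ring oxygens, O8 and O1, and bears a carbonyl oxygen outside the ring. N4 is bonded to O8 and, through the ring's one carbon-nitrogen double bond, to C7. C7 stands between N4 and O1 and bears the aryl group through C3. That aryl group is a benzene ring with C3 as its point of attachment; meta to C3 it bears a second benzene ring, and this one has a bromine para to the link between the two rings. The bromine and the second ring take no part in any bond change.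

In the same step the aryl group passes from C7 to N4: C3-C7 breaks and C3-N4 forms. N4-O8 breaks and C9-O1 breaks, which cuts the five-membered ring in two. C7-O1 rises to a double bond, and the fragment holding C7 becomes the isocyanate, in which N4 bears the aryl group and keeps its double bond to C7. O8-C9 rises to a double bond, and C9 leaves as carbon dioxide, with O8 and the old carbonyl oxygen as the two oxygens on it.

On geometries from B3LYP-D3(BJ)/def2-SVP throughout: electronic energies in the gas phase, with barriers from the reactant at its lowest located minimum. From M06-2X/def2-TZVP to ωB97M-V/def2-TZVP this step's barrier goes from 49.7 kcal/mol to 45.0 kcal/mol: by -4.7 kcal/mol. Its class, 132 steps computed alike, has a median of -4.2 kcal/mol for that change, with eight of ten from -4.8 kcal/mol to -3.6 kcal/mol: this step lies inside that span. Add the class's median to a barrier at M06-2X/def2-TZVP: in eight of ten or more of these steps the sum lay within 0.6 kcal/mol of the barrier at ωB97M-V/def2-TZVP; on a next step of the class allow for as much. For this step too the sum came within the allowance: 45.5 kcal/mol, 0.5 kcal/mol from its barrier at ωB97M-V/def2-TZVP.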